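Let us look at what is drawn on the board. In `FC(F)(F)[C:6]([CH:2]=[CH2:5])=[O:7]` the carbonyl carbon C6 carries the trifluoromethyl group and O7, and it is joined to C2, which is double-bonded to the methylene end C5. In `CCO[CH:4]=[CH2:1]` the ethoxy group stands on C4, and C1 is the methylene end of that double bond. We have a chain of four atoms, C5, C2, C6 and O7, and a unit of two carbons, C1 and C4, to bridge the ends of that chain.

There are two ways to pair the ends, and in each of them two bonds form. In path 1 and path 2, C5-C1 forms and O7-C4 forms. The ethoxy carbon is then bound to the ring oxygen, as in `CCO[C@@H:4]1[CH2:1][CH2:5][CH:2]=[C:6](C(F)(F)F)[O:7]1` and `CCO[C@H:4]1[CH2:1][CH2:5][CH:2]=[C:6](C(F)(F)F)[O:7]1`, which are mirror images; each of these paths gives both. In path 3 and path 4, C5-C4 forms and O7-C1 forms. The ethoxy carbon is then bound to C5, and a methylene stands between it and the ring oxygen, as in `CCO[C@H:4]1[CH2:5][CH:2]=[C:6](C(F)(F)F)[O:7][CH2:1]1`. Whichever pairing we take, C2-C6 rises to a double bond, C5-C2 drops to a single bond, C6-O7 drops to a single bond, and C1-C4 drops to a single bond. The reacting atoms form a ring of six atoms at each transition state. Path 1 and path 3 go by the name endo, path 2 and path 4 by the name exo.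

How far have the new bonds come at each transition state? How high does each one stand above the two separate molecules? And what goes along with that height?

By bond order is meant the Wiberg bond order in the IAO basis, at B3LYP-D3(BJ)/def2-SVP. We begin with path 1, endo, where the new bonds are C5-C1 and O7-C4. Its optimised structure has 1.97 Å for C5-C1 and 2.54 Å for O7-C4 at the transition state of path 1. The two forming bonds have made 32% of their change in bond order on average, alongside a synchronicity of 0.44 at the transition state of path 1. Path 2 is the exo counterpart with the same new bonds. In the calculation it has 2.05 Å for C5-C1 and 2.46 Å for O7-C4 at the transition state of path 2. The two forming bonds have made 30% of their change in bond order on average, alongside a synchronicity of 0.49 at the transition state of path 2.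

Now the other pairing. Path 3 is endo, with C5-C4 and O7-C1 as the new bonds. Its saddle point shows 2.03 Å for C5-C4 and 2.08 Å for O7-C1 at the transition state of path 3. The two forming bonds have made 42% of their change in bond order on average, alongside a synchronicity of 0.87 at the transition state of path 3. Path 4 is the exo counterpart, and its saddle point shows 2.08 Å for C5-C4 and 2.02 Å for O7-C1 at the transition state of path 4. The two forming bonds have made 44% of their change in bond order on average, alongside a synchronicity of 0.94 at the transition state of path 4.

We can now put heights on the board. Energies are given in electronic energy at ωB97M-V/def2-TZVP//B3LYP-D3(BJ)/def2-SVP in the gas phase, unless something else is named, and a barrier is counted from the separated molecules. Set side by side, the paths stand in rising order of the barrier in electronic energy above the separated molecules at ωB97M-V/def2-TZVP//B3LYP-D3(BJ)/def2-SVP in the gas phase: path 1, 11.3 kcal/mol; path 2, 12.8 kcal/mol; path 3, 25.8 kcal/mol; path 4, 28.4 kcal/mol.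

Within the pairing that makes C5-C1, the barrier in electronic energy above the separated molecules at ωB97M-V/def2-TZVP//B3LYP-D3(BJ)/def2-SVP in the gas phase of path 1 lies 1.5 kcal/mol below that of path 2. Path 1 is favoured over path 2, of the paths computed. Against the endo member of the other pairing, the barrier in electronic energy above the separated molecules at ωB97M-V/def2-TZVP//B3LYP-D3(BJ)/def2-SVP in the gas phase of path 1 lies 14.5 kcal/mol below that of path 3. Against path 4, the barrier in electronic energy above the separated molecules at ωB97M-V/def2-TZVP//B3LYP-D3(BJ)/def2-SVP in the gas phase of path 4 lies 17.1 kcal/mol above that of path 1.

Where on its path does each saddle point stand? The transition state of path 1 is early, and the transition state of path 2 is early. For the other pairing, the transition state of path 3 is central, and the transition state of path 4 is central. Which new bond has come further in the pairing that makes C5-C1? C5-C1 is further along than O7-C4 at the transition state of path 1, and at the transition state of path 2, C5-C1 is further along than O7-C4.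

Now the products. In rising order of the reaction energy in electronic energy between the separate, relaxed molecules of the two sides at ωB97M-V/def2-TZVP//B3LYP-D3(BJ)/def2-SVP in the gas phase: path 1, -39.5 kcal/mol, and path 2, -39.5 kcal/mol, about the same; path 3, -30.1 kcal/mol, and path 4, -30.1 kcal/mol, about the same. Does the reaction energy go along with the barrier here?

Among the four paths, in every pair that differs in both, the lower barrier in electronic energy above the separated molecules at ωB97M-V/def2-TZVP//B3LYP-D3(BJ)/def2-SVP in the gas phase goes with the lower reaction energy between the separate, relaxed molecules of the two sides; in two further pairs the barrier differs though the reaction energy does not.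

Now the share of change in bond order at the transition state.

Among the four paths, in every pair that differs in both, the lower barrier in electronic energy above the separated molecules at ωB97M-V/def2-TZVP//B3LYP-D3(BJ)/def2-SVP in the gas phase goes with the smaller mean share of their change in bond order that the two forming bonds have made at the transition state; in two further pairs the barrier differs though that share does not.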